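`C[C:3](=[O:4])[O:2][C@:8](C)(c1ccc([N+](=O)[O-])cc1)[CH3:1]`

At the transition state of this step, six atoms form the ring in which the bonds change: H1, C1, C8, O2, C3 and O4. The step as drawn is `C[C:3](=[O:4])[O:2][C@:8](C)(c1ccc([N+](=O)[O-])cc1)[CH3:1]>>C[C:3]([OH:4])=[O:2].C[C:8](c1ccc([N+](=O)[O-])cc1)=[CH2:1]`. As drawn, from left to right, this step is an ester pyrolysis (syn elimination of an acid from a carboxylic or carbonic ester).

The left side holds one molecule, `C[C:3](=[O:4])[O:2][C:8](C)([CH3:1])c1ccc([N+](=O)[O-])cc1`, an acetate ester. In it the acyl carbon C3 carries the carbonyl oxygen O4, and the ester oxygen O2 links C3 to the tertiary carbon C8. Besides O2, C8 bears a para-nitrophenyl ring and two methyl groups, one of which is C1, and H1 is one of the three hydrogens on C1.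

The right side holds two separate molecules. One is acetic acid, `CC(=O)O`. The other is the alkene `[CH2:1]=[C:8](C)c1ccc([N+](=O)[O-])cc1`, in which C1 is a methylene end with two hydrogens.

One bond is new on the product side: H1-O4 forms, and O4 is the hydroxyl oxygen of the acid. The oxygen that receives H1 is the one with no bond to C8 on the left side. Two bonds are gone. H1-C1 breaks, and C8-O2 breaks, which parts the acid from the alkene. On the alkene side, C1-C8 rises to a double bond. Within the acid, O2-C3 rises to a double bond and C3-O4 drops to a single bond, and O2, the ester oxygen of the left side, is the carbonyl oxygen of the right side.

Both reaction energies are taken between the separate, relaxed molecules of the two sides, the reactant side's energy being taken off the product side's; energies, geometries and harmonic frequencies alike come from B3LYP-D3(BJ)/def2-SVP, gas phase; throughout this class one molecule becomes two; 298.15 K, every species an ideal gas at 1 atm. The electronic reaction energy of this step, 17.6 kcal/mol, becomes 2.7 kcal/mol in free energy: the correction amounts to -14.9 kcal/mol. -13.2 kcal/mol is the entropy term by itself: splitting one molecule into two trades vibration for translation and rotation; the rest of the correction, -1.7 kcal/mol, is zero-point energy and thermal enthalpy. Taking every class together, over 8,144 computed steps in which one molecule becomes two, none larger than 24 non-hydrogen atoms, the middle one of the corrections is -15.1 kcal/mol; four in five stay between -17.1 kcal/mol and -13.3 kcal/mol; for a step whose class is not counted, that gives: electronic reaction energy less 15.1 kcal/mol, margin 2.0 kcal/mol. That margin comes from the steps counted, most of which lose a small molecule, and does not hold for every class: many steps that split a molecule take off about 18 kcal/mol. Within the class, over 226 counted steps, the correction has its median at -14.9 kcal/mol; -15.9 kcal/mol to -14.0 kcal/mol holds four of five; this step's own correction lies inside that range. The finer rule puts the reaction energy in free energy of a further step of the class at its electronic reaction energy less 14.9 kcal/mol, margin 1.0 kcal/mol, as far as that range reaches from the median; both margins are on the correction between the two kinds of energy, neither on the level's own error. The coarser rule, worked on this step, gives 2.5 kcal/mol where the calculation has 2.7 kcal/mol: 0.2 kcal/mol apart, inside the coarser rule's margin of 2.0 kcal/mol. With the class's median, 17.6 kcal/mol less 14.9 kcal/mol, the estimate for this step, 2.7 kcal/mol, meets the computed value to the tenth; the nearer estimate is the class's.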